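`C/[C:2](C1OCCO1)=[S+:3]\[O-:9].C[CH:8]=[CH2:6]`

The two reactions share one three-atom unit, `C/[C:2](=[S+:3]\[O-:9])C1OCCO1`, in which C2 carries a methyl group and a dioxolane ring and is double-bonded to S3, with O9 on sulfur. Its partner is a terminal alkene with C8 joined to the methylene end C6: `[CH2:6]=[CH:8]C` in the methyl member, `[CH2:6]=[CH:8]C=O` in the formyl member. As drawn, C2-C8 forms and O9-C6 forms, and a five-membered ring closes through C2, S3, O9, C6 and C8. In the same step C2-S3 drops to a single bond, and C8-C6 drops to a single bond. The one change sits on C8, an atom that gains a bond: it bears a methyl group in one member and a formyl group in the other.

From these structures the forecaster expected the formyl group to help in two ways. The forecaster reasoned that conjugation with the alkene would lower its empty orbital and would make the alkene a better partner for the carbon-sulfur-oxygen unit. A flat formyl group should add little cost beside C2. The forecaster reasoned that a methyl group on C8 would raise that orbital and would press against C2. The forecaster expected the formyl member to have the lower barrier, and it guessed the size of the gap as well.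

What follows is electronic energy at ωB97M-V/def2-TZVP on geometries from B3LYP-D3(BJ)/def2-SVP in the gas phase wherever nothing else is named, with each barrier counted from the separated molecules. Each member's transition state is the exo one; the endo paths are not compared here. The blind forecast that the formyl member would have the lower barrier holds: the barrier in electronic energy above the separated molecules at ωB97M-V/def2-TZVP//B3LYP-D3(BJ)/def2-SVP in the gas phase for the formyl member, 20.6 kcal/mol, is lower than that for the methyl member, 27.3 kcal/mol. As for the size of the gap, the blind forecast of 3.0 kcal/mol for the gap by which the formyl member would lie below the other, both barriers taken in electronic energy above the separated molecules at ωB97M-V/def2-TZVP//B3LYP-D3(BJ)/def2-SVP in the gas phase, came out 3.7 kcal/mol too small. The barrier in electronic energy above the separated molecules at ωB97M-V/def2-TZVP//B3LYP-D3(BJ)/def2-SVP in the gas phase of the formyl member lies 6.7 kcal/mol below that of the methyl member. Beside this stands a second comparison, in which the barrier in electronic energy above the separated molecules at B3LYP-D3(BJ)/def2-SVP in the gas phase for the formyl member, 8.8 kcal/mol, is lower than that for the methyl member, 16.1 kcal/mol.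

The transition states come next, with two forming bonds to inspect. The bond to ask about now is C2-C8, on the carbon that bears the group. C2-C8 at the transition state of the formyl member, 2.37 Å, is longer than that bond at the transition state of the methyl member, 2.25 Å. The other forming bond joins O9 to the methylene end C6, next to the carbon that bears the group. O9-C6 at the transition state of the formyl member, 1.96 Å, is shorter than that bond at the transition state of the methyl member, 2.16 Å.

How far has each bond come in terms of bond order? Bond orders are Wiberg bond orders in the IAO basis, at B3LYP-D3(BJ)/def2-SVP. C2-C8 and O9-C6 are about equally far along at the transition state of the methyl member. Across the pair, the mean share of their change in bond order that the two forming bonds have made at the transition state of the methyl member, 37%, and that at the transition state of the formyl member, 39%, are about the same. How evenly do the two bonds change? The synchronicity at the transition state of the formyl member, 0.81, is smaller than that at the transition state of the methyl member, 0.97. Where on the path do these saddle points stand? The transition state is early in both members. And where does the step end? The reaction energy in electronic energy between the separate, relaxed molecules of the two sides at ωB97M-V/def2-TZVP//B3LYP-D3(BJ)/def2-SVP in the gas phase for the methyl member, -34.5 kcal/mol, is lower than that for the formyl member, -31.6 kcal/mol.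

Does the C2-C8 distance at the transition state go along with the barrier in this pair?

In this pair the lower barrier in electronic energy above the separated molecules at ωB97M-V/def2-TZVP//B3LYP-D3(BJ)/def2-SVP in the gas phase goes with the longer C2-C8 distance at the transition state.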